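Question: how far can the median barrier of a class stand in for the barrier of one of its members, here the rearrangement `[H]/N=C/[N+:7](N)([O-:5])[C:1](N)=O>>[H]/N=C/[N:7](N)[O:5][C:1](N)=O`?

The answer starts from the drawings. The reactant `[H]/N=C/[N+:7](N)([O-:5])[C:1](N)=O` carries a nitrogen, N7, with four substituents and a formal positive charge. Bonded to N7 are the oxygen O5, which bears the formal negative charge, an amino group, the carbon of a formimidoyl group, and C1, the carbon of a carbamoyl group. In the product `[H]/N=C/[N:7](N)[O:5][C:1](N)=O` the formal charges are gone. N7 now has three substituents, and O5 stands between N7 and C1. Two bonds change. C1-O5 forms. N7-C1 breaks. The bond between N7 and O5 is drawn single on both sides, so C1 moves from one end of that bond to the other, and the reacting atoms C1, O5 and N7 form a ring of three atoms at the transition state.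

How high is the climb for this shift, and where does the path end? For the energies, the level is ωB97M-V/def2-TZVP//B3LYP-D3(BJ)/def2-SVP in the gas phase and the energies are given in electronic energy, unless something else is named; a barrier is counted from the minimum at the reactant end of the path. For the migration of the carbamoyl carbon the calculation finds a 15.8 kcal/mol barrier in electronic energy above the minimum at the reactant end of the path at ωB97M-V/def2-TZVP//B3LYP-D3(BJ)/def2-SVP in the gas phase. The change from the charged reactant to the neutral product comes with a reaction energy of -26.1 kcal/mol in electronic energy between the minima at the two ends of the path at ωB97M-V/def2-TZVP//B3LYP-D3(BJ)/def2-SVP in the gas phase. As to where the saddle point lies on the path, this is an early transition state.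

What was there to go on before this reaction was treated by itself? Only its relatives.

The members of the class share this much: C1-O5 forms, and N7-C1 breaks, from one reactant molecule, in the RGD1 data set, computed anew at B3LYP-D3(BJ)/def2-SVP. Nothing else is shared by rule. The numbers of the class are counted over the 47 reactions of this class from the RGD1 data set that we have computed anew, each with a path of our own that joins its two ends.

The anchor taken from these relatives is a median barrier of the class of 27.2 kcal/mol in electronic energy above the minimum at the reactant end of the path. It is a median, and it is not this reaction's own barrier. What does the card say for the present reaction when this reaction is left out of the count? In the comparison with the computed value, the class card's estimate of 27.5 kcal/mol for the barrier in electronic energy above the minimum at the reactant end of the path at ωB97M-V/def2-TZVP//B3LYP-D3(BJ)/def2-SVP in the gas phase, made without this reaction, came out 11.7 kcal/mol too high. How good is such an estimate across the counted reactions? The test of the card against its own members yields a mean absolute error of 8.0 kcal/mol for the card's own estimate of the barrier in electronic energy (the median of the other members), each member left out in turn, and for 15% of the members the left-out estimate lies within two kcal/mol of the calculated barrier.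

What remains is the geometry of the three-atom ring. How long are the two changing bonds at the saddle points of the relatives? The forming bond has a median C1-O5 length of 1.71 Å at the transition states of the class, lying between a 10th-percentile C1-O5 length of 1.65 Å and a 90th-percentile C1-O5 length of 2.05 Å. The breaking bond has a median N7-C1 length of 1.59 Å. The optimised saddle point of the present reaction has C1-O5 at 1.75 Å and N7-C1 at 1.62 Å at the transition state. For the forming bond, the class card's estimate of 1.71 Å for C1-O5 at the transition state, made without this reaction, came out 0.04 Å too short. For the breaking bond, the class card's estimate of 1.59 Å for N7-C1 at the transition state, made without this reaction, came out 0.03 Å too short.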